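`[CH2:1]=[N+:9]=[N-:6].CC(C)C[CH:5]=[C:7](C)C`

Five atoms make up the ring in which the bonds change at the saddle point, C1, N9, N6, C7 and C5, and the step is drawn as `[CH2:1]=[N+:9]=[N-:6].CC(C)C[CH:5]=[C:7](C)C>>CC(C)C[C@@H:5]1[CH2:1][N:9]=[N:6][C:7]1(C)C`.

The step drawn here, read from left to right, is a 1,3-dipolar cycloaddition of a diazo compound to an alkene.

Start with the drawing. C1 is the methylene carbon of the diazo compound, N9 is the middle nitrogen with the positive charge, and N6 is the end nitrogen with the negative charge. On the alkene, C5 carries the isobutyl group and one hydrogen, and C7 carries two methyl groups. Two bonds form: C1-C5 is a new bond between the methylene carbon and the alkene carbon with the hydrogen, and N6-C7 is a new bond between the end nitrogen and the alkene carbon with the methyl groups. C1-N9 drops to a single bond, and C5-C7 drops to a single bond. The product is a five-membered ring with a double bond between its two nitrogens, and the formal charges are gone.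

When I read a barrier, I want its level beside it. The saddle point and the minima on both sides were optimised at B3LYP-D3(BJ)/def2-SVP, and the other levels are single points on those structures. How high is the barrier at the level that found the saddle point? What do B3LYP-D3(BJ)/6-31G(d) and M06-2X/6-311+G(d,p) give? How far does each stand from the first number?

Here the level is B3LYP-D3(BJ)/def2-SVP in the gas phase, energies are told in electronic energy and a barrier is measured from the separated molecules, save where something else is named. In the calculation this step has a barrier that comes to 16.4 kcal/mol in electronic energy above the separated molecules at B3LYP-D3(BJ)/def2-SVP in the gas phase. Swapping the basis set gives a barrier that comes to 15.0 kcal/mol in electronic energy above the separated molecules at B3LYP-D3(BJ)/6-31G(d)//B3LYP-D3(BJ)/def2-SVP in the gas phase. The single point at the remaining level shows a barrier that comes to 18.8 kcal/mol in electronic energy above the separated molecules at M06-2X/6-311+G(d,p)//B3LYP-D3(BJ)/def2-SVP in the gas phase.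

Now the whole step, from the two starting molecules to the finished ring. The level of the geometry gives a -32.8 kcal/mol reaction energy in electronic energy between the separate, relaxed molecules of the two sides at B3LYP-D3(BJ)/def2-SVP in the gas phase. Swapping the basis set brings a -36.6 kcal/mol reaction energy in electronic energy between the separate, relaxed molecules of the two sides at B3LYP-D3(BJ)/6-31G(d)//B3LYP-D3(BJ)/def2-SVP in the gas phase. The single point at the remaining level shows a -39.0 kcal/mol reaction energy in electronic energy between the separate, relaxed molecules of the two sides at M06-2X/6-311+G(d,p)//B3LYP-D3(BJ)/def2-SVP in the gas phase.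

Back to the barrier, and to the distance between the levels. Taking the change of basis set first, with B3LYP-D3(BJ)/def2-SVP as the reference, B3LYP-D3(BJ)/6-31G(d)//B3LYP-D3(BJ)/def2-SVP gives a barrier, counted from the separated molecules, that is 1.4 kcal/mol lower, in electronic energy in the gas phase. Then comes the remaining level: with B3LYP-D3(BJ)/def2-SVP as the reference, M06-2X/6-311+G(d,p)//B3LYP-D3(BJ)/def2-SVP gives a barrier, counted from the separated molecules, that is 2.4 kcal/mol higher, in electronic energy in the gas phase.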